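A: Every bond stays in place across this step, and the same groups stand at both ends: the sulfonamide with its isoxazole ring, the chlorine, the fluorophenyl ring.

B: Then let me see the molecule.

A: Here it is: `[c:8]1(-[c:11]2[cH:2]c(Cl)c(-c3cc(F)ccc3)c[c:1]2[O:9]C)[c:7]([NH2:6])nnc2cc(S(Nc3nocc3)(=O)=O)c[cH:10][c:3]21`

B: The source of structures and energies is a neural network potential named OrbMol v2.

A: The moving part is C11-C8, the single bond joining a benzene ring that carries the methoxy group to a fused pair of rings holding two adjacent ring nitrogens.

B: What happens here is a turn about the bond linking two aromatic rings, by way of the flat form.

A: Now read the four atoms flanking that bond. Around C11-C8, C7 bears an amino group, C3 belongs to a fused ring, C1 bears a methoxy group and C2 bears a hydrogen.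

B: Which atoms meet on the way through?

A: Going through the plane brings C1 past C3 and C2 past C7.

B: Is that the only way through?

A: A second flat form, C1 beside C7, was left out.

B: The drawing leaves the shape open. How far do the two rings come into line, and what happens to the bond between them?

A: The angle between the two ring planes reads 13° in the transition structure, against about 65° in the first minimum and about 70° in the second minimum. The torsion angle C1-C11-C8-C7 is 174° at the saddle point. At the transition state C11-C8 measures 1.51 Å; it is 1.48 Å in the first minimum and 1.48 Å in the second minimum.

B: How tight are the two passings?

A: Find the atoms first: O9 is the methoxy oxygen, H10 sits on the outer carbon beside C3, and N6 is the amino nitrogen. Where C1 passes C3, the nearest approach is O9···H10 at 2.04 Å. Where C2 passes C7, the nearest approach is H2···N6 at 2.12 Å.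

B: Does any other part of the molecule move along?

A: A turn about C7-N6 comes with the motion.

B: What does the climb cost?

A: Barriers count from the first minimum, in gas-phase electronic energy. The path crosses a saddle point 25.4 kcal/mol above the start. The path started from a single initial conformer.

B: And how do the two ends compare?

A: The end minus the start is 0.5 kcal/mol, too little to call one the lower.

B: The potential imitates ωB97M-V with def2-TZVPD.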